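`CC[N+:9](=[CH2:5])[O-:8].C[C:4]#[C:7]c1ncco1`

Two bonds have to form here, C5-C7 and O8-C4, and no drawn bond breaks outright. The step as drawn: `CC[N+:9](=[CH2:5])[O-:8].C[C:4]#[C:7]c1ncco1>>CC[N:9]1[CH2:5][C:7](c2ncco2)=[C:4](C)[O:8]1`. Take the left partner, `[CH2:5]=[N+:9]([O-:8])CC`: N9 carries the ethyl group and a formal plus charge, C5 is a methylene end double-bonded to N9, and O8 is singly bonded to N9 with a formal minus charge. The right partner is `C[C:4]#[C:7]c1ncco1`: C4 bears the methyl group, C7 bears the oxazole ring, and a triple bond joins C4 and C7. Now the right side, `CC[N:9]1[CH2:5][C:7](c2ncco2)=[C:4](C)[O:8]1`. C5 is bonded to C7 and O8 to C4, so the methyl group stands on the carbon bound to oxygen and the oxazole ring on the carbon bound to the methylene. Walking round the new ring gives N9, C5, C7, C4, O8 and back to N9: five atoms. The formal charges are gone. C5-N9 drops to a single bond. C7-C4 is a double bond in that ring, where the left side had a triple bond.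

As drawn, from left to right, this step is a 1,3-dipolar cycloaddition of a nitrone to an alkyne.

What stays open is how the energy and these two new bonds run along the path. Before any energy, the convention for these notes: what follows is electronic energy at B3LYP-D3(BJ)/def2-SVP in the gas phase wherever nothing else is named, with each barrier counted from the complex of the two partners. Same for the bonds: charges are IAO charges and bond orders are Wiberg bond orders in the IAO basis.

Keep an eye on the pairs C5-C7 and O8-C4. Where does the transition state lie? At 44% of the stretch of the path in which the bonds change the electronic energy at B3LYP-D3(BJ)/def2-SVP in the gas phase is 15.3 kcal/mol above the complex of the two partners, with C5-C7 at 2.18 Å (bond order 0.33), O8-C4 at 2.12 Å (0.30). How high is the barrier at the two levels of theory used here? The saddle point comes out with a 15.3 kcal/mol barrier in electronic energy above the complex of the two partners at B3LYP-D3(BJ)/def2-SVP in the gas phase. Beside it stands a 16.7 kcal/mol barrier in electronic energy above the complex of the two partners at ωB97M-V/def2-TZVP//B3LYP-D3(BJ)/def2-SVP in the gas phase. How far have C5-C7 and O8-C4 come there? The two forming bonds have made 30% of their change in bond order at the transition state, on average: by that measure (under 40% early, over 60% late) it is early; where it lies on the way, in per cent of the stretch, is another measure. The path runs in one stage.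

Back to C5-C7 and O8-C4 at a second point of the path. What do their distances and bond orders look like there? At 75% of the stretch of the path in which the bonds change the electronic energy at B3LYP-D3(BJ)/def2-SVP in the gas phase is 3.1 kcal/mol below the complex of the two partners, with C5-C7 at 1.75 Å (bond order 0.80), O8-C4 at 1.76 Å (0.73). Note that at 75% of that stretch the path is not yet at its end: the energy there lies 41.0 kcal/mol above the minimum at the product end of the path. For the step as drawn, the calculation gives a -44.1 kcal/mol reaction energy in electronic energy between the minima at the two ends of the path at B3LYP-D3(BJ)/def2-SVP in the gas phase.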